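`[Pd+:1](<-[P:5](C1CCCCC1)(C1CCCCC1)C1CCCCC1)(<-[OH:2][B-:4]1(OCCO1)[c:6]1ccc(F)cc1)[c:3]1ncc(cn1)NC(=O)c1cc(F)ccc1`

A: The pyrimidine ring sits on Pd1 through C3, and the fluorophenyl ring sits on B4 through C6. `[Pd+:1](<-[P:5](C1CCCCC1)(C1CCCCC1)C1CCCCC1)(<-[OH:2][B-:4]1(OCCO1)[c:6]1ccc(F)cc1)[c:3]1ncc(cn1)NC(=O)c1cc(F)ccc1>>[Pd:1](<-[OH:2][B:4]1OCCO1)([c:3]1ncc(cn1)NC(=O)c1cccc(c1)F)([c:6]1ccc(cc1)F)<-[P:5](C1CCCCC1)(C1CCCCC1)C1CCCCC1`

B: What kind of step is this?

A: The step is a transmetalation from boron to palladium.

B: Which bonds are involved?

A: C6 leaves B4 for Pd1, and at the start C6 is bound to B4 and already reaches the fourth site on Pd1.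

B: What else sits on Pd1?

A: P5 belongs to tricyclohexylphosphine. O2 carries a hydrogen and joins Pd1 to B4, and B4 also holds a glycol ring.

B: Where do the numbers come from?

A: OrbMol v2 (a neural network potential) provided both geometries and energies.

B: The forecaster, shown only the drawing, took palladium for a strong electrophile, cationic and carrying an electron-poor ring at C3. It reasoned that the strongly donating phosphine at P5 left the opposite site open, and that C6 already held that site. It saw an electron-rich boronate with a compact glycol ring, which placed the aryl group well for migration with no ligand needing to leave first. It pictured C6 pivoting from a loose ring-face contact into a true sigma bond while B4 relaxed toward trigonal and O2 stayed on both palladium and boron. The para fluorine, it judged, mattered little to the barrier. It took the main cost to be stretching the carbon–boron bond as the ring turned, partly repaid by growing overlap with palladium, and it noted that the ipso contact also stabilised the start, which pointed to a modest barrier. It placed the saddle point early to central, with the forming bond only a little longer than a finished one.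

A: Which geometry came out?

B: At the saddle point C6 stands opposite P5, and O2 opposite C3. Pd1-C6 moves from 2.37 Å in the first minimum to 2.15 Å at the saddle point and to 2.05 Å in the second minimum. The forecast of 2.20 Å for the forming bond at the saddle point lay 0.05 Å too long.

A: And on the boron side?

B: In the first minimum C6-B4 is 1.64 Å, at the saddle point 2.02 Å. On the breaking bond at the transition state the forecaster offered 1.90 Å, which is 0.12 Å too short. B4-O2 moves from 1.56 Å in the first minimum to 1.46 Å at the saddle and to 1.39 Å in the second minimum.

A: What do the other bonds to Pd1 do?

B: Pd1-O2 is 2.15 Å in the first minimum and 2.18 Å at the saddle point. Pd1-C3 stays at 1.95 Å throughout. Pd1-P5 moves from 2.27 Å through 2.33 Å in the transition state to 2.39 Å.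

A: What reference stands behind these values?

B: The potential approximates ωB97M-V/def2-TZVPD.

A: And the energy?

B: Barriers start from the first minimum, in gas-phase electronic energy, where nothing else is named. The path crosses a saddle point 12.3 kcal/mol above the start in electronic energy. The barrier belongs to a single starting conformer.

A: How did the forecaster's barrier fare?

B: For the barrier in electronic energy the guess came to 9.5 kcal/mol, 2.8 kcal/mol too low. The thermal treatment gives 11.3 kcal/mol as the free energy of activation at 298 K (Grimme's treatment of low modes).

A: And the balance between the two ends?

B: End minus start comes to -0.2 kcal/mol in electronic energy, and the two count as level. The free energy of the step at 298 K comes to -1.3 kcal/mol.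

A: And the rest of the cycle?

B: Just this step of the cycle was calculated.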